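`C[CH2:8][C:3](C)(N)[C:7](C)(C)[OH:4]`

Look at the two neighbouring carbons in the drawing. C3 carries a methyl group, an amino group and the ethyl group, which is bound through its methylene carbon C8, while C7 next door carries two methyl groups and the hydroxyl group, which is bound through O4. Here is the reaction: `C[CH2:8][C:3](C)(N)[C:7](C)(C)[OH:4]>>C[CH2:8][C:7](C)(C)[C:3](C)(N)[OH:4]`. Compare the two sides and you can read off the job: the ethyl group and the hydroxyl group trade places. What must happen to the bonds? C3-C8 and C7-O4 break, C7-C8 and C3-O4 form, and the reacting atoms make a ring of four atoms at the transition state.

What would a forecaster make of this, seeing only the structures? The forecaster reasoned that such a double shift in a neutral molecule would be costly, because two strong bonds would have to loosen at once. The forecaster reasoned that the hydroxyl oxygen would bridge readily and begin its migration first. C8 was expected to start toward C7 only once C7-O4 had lengthened. The forecaster pictured one transition state roughly midway between the two ends of the path, with the oxygen migration ahead of the carbon migration. Two recognizable stages through that one barrier were expected as well.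

Now place yourself at the reactant end and walk forward. Barriers are counted from the minimum at the reactant end of the path; unless something else is named they are given in electronic energy, in the gas phase, at B3LYP-D3(BJ)/def2-SVP. The bond orders are of Wiberg's kind, in the IAO basis.

Put your eye on C7-O4 and C3-C8. 2% into the stretch of the path in which the bonds change, the electronic energy at B3LYP-D3(BJ)/def2-SVP in the gas phase stands at 35.2 kcal/mol above the minimum at the reactant end of the path; C7-C8 is 2.55 Å long (bond order 0.01), C3-O4 is 2.52 Å long (0.02), C3-C8 is 1.85 Å long (0.85), C7-O4 is 1.60 Å long (0.87).

Where does the transition state lie? The transition state lies at 42% of the stretch of the path in which the bonds change. The blind forecast that the transition state would be central holds: judged by how far the bond changes have come at the transition state, 48% on average (under 40% early, over 60% late), the transition state is central; the per cent of the stretch says where it lies on the way, which is another measure.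

How high is the top of the climb? The calculation gives a barrier of 94.8 kcal/mol in electronic energy above the minimum at the reactant end of the path at ωB97M-V/def2-TZVP//B3LYP-D3(BJ)/def2-SVP in the gas phase. Beside it stands a barrier of 91.1 kcal/mol in electronic energy above the minimum at the reactant end of the path at B3LYP-D3(BJ)/def2-SVP in the gas phase. The blind forecast of 58.0 kcal/mol for the barrier in electronic energy above the minimum at the reactant end of the path at B3LYP-D3(BJ)/def2-SVP in the gas phase was 33.1 kcal/mol too low.

Do the bonds change together or one after the other? Along the path C7-O4 changes before C3-O4, and along the path C3-O4 lags behind C3-C8. On the sequence at C7: the blind forecast that C7-O4 would change before C7-C8 along the path stays open: the calculation does not settle it. The forecast that the path would run in two stages does not hold: the path has a single stage.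

Now turn to C7-C8 and C3-O4, the two new bonds. 99% into the stretch of the path in which the bonds change, the electronic energy at B3LYP-D3(BJ)/def2-SVP in the gas phase stands at 20.4 kcal/mol above the minimum at the reactant end of the path; C7-C8 is 1.57 Å long (bond order 0.97), C3-O4 is 1.75 Å long (0.74), C3-C8 is 2.55 Å long (0.01), C7-O4 is 2.48 Å long (0.01). Judged by the new bonds here, the forecast that the oxygen migration would be ahead of the carbon migration does not hold: C3-O4 is still forming when C7-C8 is all but complete. At 99% of that stretch the path is not yet at its end: the energy there lies 21.4 kcal/mol above the minimum at the product end of the path. The step comes with a reaction energy in electronic energy between the minima at the two ends of the path at B3LYP-D3(BJ)/def2-SVP in the gas phase that comes to -1.0 kcal/mol.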